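`NC(=O)[C:5]12N[N:6]1[C:3](N)=[CH:4]2`

Question: what does exchanging the vinyl group on C5 for a carbamoyl group do to the barrier and to the transition state of this ring opening?

Both reactions share the same skeleton and the same event. The reactant is a bicycle in which a three-membered ring and a four-membered ring have one bond in common, and that bond is C5-N6. An amino group stands on C3, and C4 carries a hydrogen. In both reactions C5-N6 breaks, and what remains is a five-membered ring that holds two adjacent nitrogen atoms. The carbamoyl case reads `NC(=O)[C:5]12N[N:6]1[C:3](N)=[CH:4]2>>NC(=O)[c:5]1[nH][n:6][c:3](N)[cH:4]1` and the vinyl case reads `C=C[C:5]12N[N:6]1[C:3](N)=[CH:4]2>>C=C[c:5]1[nH][n:6][c:3](N)[cH:4]1`.

The one thing that is changed is the group on C5. This position is an atom of the breaking bond itself, and the group is attached to it directly. Three things are open. How high is each barrier? Where on the path does each transition state lie? How is charge divided between the two ends of the breaking bond, and where does each step end?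

For the energies, the level is ωB97M-V/def2-TZVP//B3LYP-D3(BJ)/def2-SVP in the gas phase and the energies are given in electronic energy, unless something else is named; a barrier is counted from the minimum at the reactant end of the path. On the barrier the calculation finds that going from the vinyl member to the carbamoyl member raises the barrier in electronic energy above the minimum at the reactant end of the path at ωB97M-V/def2-TZVP//B3LYP-D3(BJ)/def2-SVP in the gas phase by 3.5 kcal/mol, from 19.2 kcal/mol to 22.7 kcal/mol.

Now each transition state in turn, beginning with its place on the path. The transition state of the carbamoyl member is central. The transition state of the vinyl member is late.

The bond to ask about is C5-N6, and the quantities available for it are the charges on its two atoms. As to what these words mean, the charges are IAO charges and the bond orders are of Wiberg's kind, in the IAO basis, at B3LYP-D3(BJ)/def2-SVP. The changed group stands on C5, which is the atom to look at next. There, the charge on C5 at the transition state of the carbamoyl member, 0.26 e, is more negative than that at the transition state of the vinyl member, 0.30 e. The other end of the bond is N6, which is one atom further from the changed group. For this atom, the charge on N6 at the transition state of the vinyl member, -0.40 e, and that at the transition state of the carbamoyl member, -0.38 e, are about the same.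

What remains is the end of the step, the five-membered ring `NC(=O)c1cc(N)n[nH]1` for the carbamoyl member and `C=Cc1cc(N)n[nH]1` for the vinyl member. Computed for the two products, the reaction energy in electronic energy between the minima at the two ends of the path at ωB97M-V/def2-TZVP//B3LYP-D3(BJ)/def2-SVP in the gas phase for the vinyl member, -75.2 kcal/mol, and that for the carbamoyl member, -75.9 kcal/mol, are about the same.

One further check is each barrier at the level of the geometry itself. The carbamoyl member has a barrier of 19.6 kcal/mol in electronic energy above the minimum at the reactant end of the path at B3LYP-D3(BJ)/def2-SVP in the gas phase for the carbamoyl member. The vinyl member has a barrier of 16.3 kcal/mol in electronic energy above the minimum at the reactant end of the path at B3LYP-D3(BJ)/def2-SVP in the gas phase for the vinyl member.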